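A: In `C1CC(/[CH:6]=[CH:1]\[CH2:8][N:3]=[N+:5]=[N-:9])C1>>C1CC([C@@H:6]([N:9]=[N+:5]=[N-:3])[CH:1]=[CH2:8])C1`, N9-C6 has to form and N3-C8 has to break.

B: What else changes in the drawing?

A: C1-C6 drops to a single bond and C8-C1 rises to a double bond. The nitrogen chain keeps its three atoms in the same sequence, with N5 in the middle. In the reactant N3 is bonded to C8 and N9 is the terminal atom with the formal negative charge. In the product N9 is bonded to C6 and N3 is the terminal atom with that charge.

B: And the groups on the reacting atoms?

A: The one substituent is a four-membered carbon ring. It stands on C6, and C8 is a methylene end.

B: So what are we looking at?

A: As drawn, from left to right, this step is a [3,3]-sigmatropic shift of an allylic azide (Winstein rearrangement).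

B: Does an intermediate lie on the way?

A: The path has a single stage.

B: How long are the two key bonds at the saddle point?

A: The saddle point shows N9-C6 at 2.14 Å and N3-C8 at 2.12 Å at the transition state. The reference lengths are N3-C8 at 1.49 Å at the reactant end of the path and N9-C6 at 1.49 Å at the product end of the path.

B: Which of the two has come further?

A: By bond order is meant the Wiberg bond order in the IAO basis, by charge the IAO charge, at B3LYP-D3(BJ)/def2-SVP. In the calculation, N9-C6 stands at 35% of its change in bond order at the transition state, and N3-C8 stands at 62% of its change in bond order. At the transition state, N3-C8 is further along than N9-C6.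

B: Where does that place the structure between reactant and product?

A: The saddle point is central, and on average the two forming and breaking bonds stand at 49% of their change in bond order at the transition state. The calculation also assigns a synchronicity of 0.72 at the transition state.

B: What do the three-atom units look like there?

A: The carbon unit has a bond order of 1.48 for C8-C1 at the transition state and a bond order of 1.43 for C1-C6. The nitrogen chain has a bond order of 1.90 for N9-N5 and a bond order of 1.90 for N5-N3.

B: What happens to the charge at the two atoms of the new bond?

A: N9 carries a charge of -0.20 e on N9 at the reactant end of the path and a charge of -0.31 e on N9 at the transition state. C6 carries a charge of -0.12 e on C6 at the reactant end of the path and a charge of -0.02 e on C6 at the transition state.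

B: How high is the barrier, and how does it vary with the method?

A: Now the energies: read every energy as free energy (harmonic, 1 M) at ωB97M-V/def2-TZVP on geometries from B3LYP-D3(BJ)/def2-SVP in the gas phase unless the sentence names something else, and every barrier as measured from the minimum at the reactant end of the path. In the calculation, one set of structures, the saddle point and the minima on both sides as optimised at B3LYP-D3(BJ)/def2-SVP, gives a barrier in free energy (harmonic, 1 M) above the minimum at the reactant end of the path in the gas phase of 24.2 kcal/mol at B3LYP-D3(BJ)/def2-SVP, 21.4 kcal/mol at B3LYP-D3(BJ)/6-31G(d), 26.4 kcal/mol at M06-2X/6-311+G(d,p), 27.4 kcal/mol at PBE0-D3(BJ)/def2-SVP and 26.1 kcal/mol at ωB97M-V/def2-TZVP.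

B: Where does the step end?

A: The step closes with a reaction energy of -0.6 kcal/mol between the minima at the two ends of the path, in free energy (harmonic, 1 M) at ωB97M-V/def2-TZVP//B3LYP-D3(BJ)/def2-SVP in the gas phase.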